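How high is the barrier for this azide to shift along its three-carbon frame, and how much does the number depend on the level of theory?

Let us begin with what sits on and next to the reacting atoms in the step as drawn: `CC(=O)O[C:7](=[CH2:4])[CH2:1][N:3]=[N+:5]=[N-:9]>>CC(=O)O[C:7]([CH2:4][N:9]=[N+:5]=[N-:3])=[CH2:1]`. On the left, C7 carries the oxygen of the acetoxy group and is double-bonded to C4, a methylene end. C7 is also joined by a single bond to C1, a second methylene carbon, and C1 bears the azide group through N3. Inside the azide, N3 is bound to N5, which has the formal plus charge, and N9 is the terminal nitrogen, with the formal minus charge. C4 and N9 share no bond on this side; the chain that links them runs through C7, C1, N3 and N5.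

Now compare the right-hand side. N9 is bound to C4, and N3 has become the terminal nitrogen. So the new bond N9-C4 forms and N3-C1 breaks. In the carbon frame, C1-C7 rises to a double bond and C7-C4 drops to a single bond. The acetoxy group stays on C7 throughout.

The step drawn here, read from left to right, is a [3,3]-sigmatropic shift of an allylic azide (Winstein rearrangement). The molecules on the two sides of this step are the same, though atoms have changed places: the step is degenerate.

The saddle point and the minima on both sides were optimised at B3LYP-D3(BJ)/def2-SVP, in gas phase. The levels ωB97X-D/def2-SVP and ωB97X-D/def2-TZVP are single points on those geometries. Two questions are open. What does each of these two levels do to the barrier? And how high is the barrier at each of the three?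

For all the numbers that come now, unless the sentence names something else, read every energy as electronic energy at B3LYP-D3(BJ)/def2-SVP in the gas phase and every barrier as measured from the reactant at its lowest located minimum.

Take the shifts in turn, starting with the level that shares its basis set with the geometry's own. In the calculation, going from B3LYP-D3(BJ)/def2-SVP to ωB97X-D/def2-SVP//B3LYP-D3(BJ)/def2-SVP, in electronic energy in the gas phase, raises the barrier, counted from the reactant at its lowest located minimum, by 5.7 kcal/mol. For the second set of single points, going from B3LYP-D3(BJ)/def2-SVP to ωB97X-D/def2-TZVP//B3LYP-D3(BJ)/def2-SVP, in electronic energy in the gas phase, raises the barrier, counted from the reactant at its lowest located minimum, by 2.8 kcal/mol.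

Now to the height of the saddle point itself: one set of structures, the saddle point and the minima on both sides as optimised at B3LYP-D3(BJ)/def2-SVP, gives a barrier in electronic energy above the reactant at its lowest located minimum in the gas phase of 28.3 kcal/mol at B3LYP-D3(BJ)/def2-SVP, 34.0 kcal/mol at ωB97X-D/def2-SVP and 31.1 kcal/mol at ωB97X-D/def2-TZVP.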